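`C[S:8]CCCC#N.C[C:1](=[O:6])[O:3][OH:4]`

Student: What actually happens when this sulfide meets the peracid?

Tutor: When S8 reaches O4, how much of the old bonding in the peracid is already gone? Start from the drawing, with the labels on the reacting atoms: `C[S:8]CCCC#N.C[C:1](=[O:6])[O:3][OH:4]>>C[S@@:8](CCCC#N)=[O:4].C[C:1]([OH:6])=[O:3]`. Partner A is `C[S:8]CCCC#N`, which bears S8, and partner B is `C[C:1](=[O:6])[O:3][OH:4]`, which bears C1, O3, O4, O6 and H4. In partner A, S8 carries a methyl group and a chain of three methylene groups that ends in the cyano group. In partner B, C1 bears a methyl group, a double bond to O6 and a single bond to O3. O3 is joined to O4, and O4 carries H4.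

Now compare the two sides. S8-O4 forms and O4-O3 breaks, which moves O4 onto the sulfur. O4-H4 breaks and H4-O6 forms, which moves H4 onto the other oxygen. As drawn, O3-C1 rises to a double bond and C1-O6 drops to a single bond. Does O4-O3 stretch while H4 stays on O4? How close has H4 come to O6 at the saddle point? And which partner gives electrons?

Take the lengths. The reactant end of the path has O4-H4 measuring 0.99 Å at the reactant end of the path and O4-O3 measuring 1.43 Å. The optimised saddle point has lengths of 2.16 Å for S8-O4 and 1.67 Å for H4-O6 and 1.00 Å for O4-H4 and 1.83 Å for O4-O3 at the transition state. To follow the bonds themselves, we need one more convention: by bond order is meant the Wiberg bond order in the IAO basis, by charge the IAO charge, at B3LYP-D3(BJ)/def2-SVP. S8-O4 stands at 38% of its change in bond order at the transition state, and O4-O3 stands at 48% of its change in bond order. For the hydrogen, H4-O6 stands at 14% of its change in bond order, and O4-H4 stands at 6% of its change in bond order. The four forming and breaking bonds have made 26% of their change in bond order on average, and this is an early transition state. As for the sequence, along the path S8-O4 changes before H4-O6, and along the path O4-H4 lags behind O4-O3. Along the path H4-O6 and O4-H4 change together. The path has a single stage.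

Next, the electrons. Partner A has given up 0.43 e of charge at the transition state. At the sulfur, the calculation has S8 with a charge of 0.10 e at the reactant end of the path and S8 with a charge of 0.41 e at the transition state.

Before any energies, here is what the step is. As drawn, from left to right, this step is an oxidation of a sulfide or thiophene at sulfur by a peracid. The barrier is computed for the neutral sulfide and the neutral peracid in the gas phase, so it gives no rate, and this step alone does not show how a sulfide compares with its sulfoxide.

How high is the climb, then? For the energies, here the level is ωB97M-V/def2-TZVP//B3LYP-D3(BJ)/def2-SVP in the gas phase, energies are told in free energy (harmonic, 1 M) and a barrier is measured from the complex of the two partners, save where something else is named. The calculation gives a barrier of 21.9 kcal/mol in free energy (harmonic, 1 M) above the complex of the two partners at ωB97M-V/def2-TZVP//B3LYP-D3(BJ)/def2-SVP in the gas phase.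

What does it cost to bend each partner into its saddle-point shape? In the calculation, the electronic distortion energy of partner A at B3LYP-D3(BJ)/def2-SVP in the gas phase, 1.9 kcal/mol, is smaller than that of partner B, 25.9 kcal/mol.

And where does the step end? The path closes with a -50.9 kcal/mol reaction energy in free energy (harmonic, 1 M) between the minima at the two ends of the path at ωB97M-V/def2-TZVP//B3LYP-D3(BJ)/def2-SVP in the gas phase.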